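`C1CC[C@@:7](C2CC2)([N+:1](=[O:9])[O-:2])[CH2:8]CC1`

A: Both reactants carry a seven-membered carbon ring. A nitro group stands on C7 in each, and H8 stands on the neighbouring C8. Drawn for the cyclopropyl member, the reaction is `C1CC[C@@:7](C2CC2)([N+:1](=[O:9])[O-:2])[CH2:8]CC1>>[O:9]=[N:1][OH:2].C1CC[C:7](C2CC2)=[CH:8]CC1`.

B: And what happens to those atoms?

A: In both members, H8-O2 forms, H8-C8 breaks and C7-N1 breaks, all in the same step, while C8-C7 rises to a double bond. Both members give off the same small molecule, `O=NO`.

B: What is changed, then?

A: One group on C7: cyclopropyl in `[O:9]=[N+:1]([O-:2])[C:7]1(C2CC2)CCCCC[CH2:8]1`, methoxymethyl in `COC[C:7]1([N+:1](=[O:9])[O-:2])CCCCC[CH2:8]1`. C7 is an atom that gives up a bond, C7-N1, and the change stands directly on it.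

B: Two questions are open. How high is each barrier, and how far has each bond come at each transition state?

A: Energies need a convention: unless something else is named, barriers are counted from the reactant at its lowest located minimum and given in electronic energy, in the gas phase, at ωB97M-V/def2-TZVP//B3LYP-D3(BJ)/def2-SVP. In the calculation, going from the methoxymethyl member to the cyclopropyl member lowers the barrier in electronic energy above the reactant at its lowest located minimum at ωB97M-V/def2-TZVP//B3LYP-D3(BJ)/def2-SVP in the gas phase by 6.3 kcal/mol, from 47.8 kcal/mol to 41.5 kcal/mol.

B: The group stands on C7. The bond to ask about now is C7-N1. Where is it in each member, set against the bonds to H8?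

A: For this question, the bond orders are of Wiberg's kind, in the IAO basis, at B3LYP-D3(BJ)/def2-SVP. At the transition state of the cyclopropyl member, H8-O2 is less advanced than C7-N1, and C7-N1 is further along than H8-C8 at the transition state of the cyclopropyl member. Turning to the other member, at the transition state of the methoxymethyl member, C7-N1 is further along than H8-O2, and at the transition state of the methoxymethyl member, H8-C8 is less advanced than C7-N1.

B: Now H8 itself, between C8 and O2. How far has the forming bond come?

A: The computed structures give this: H8-O2 has made 48% of its change in bond order at the transition state of the cyclopropyl member, and H8-O2 has made 53% of its change in bond order at the transition state of the methoxymethyl member. In the methoxymethyl member the two bonds to H8 can be set side by side: at the transition state of the methoxymethyl member, H8-C8 and H8-O2 are about equally far along.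

B: And the remaining measures of the saddle point?

A: The two members are about the same in the mean share of their change in bond order that the three forming and breaking bonds have made, the share of its change in bond order that H8-C8 has made, the share of its change in bond order that C7-N1 has made and the synchronicity, all at the transition state. As for its place on the path, the transition state is late in both members.

B: Where does the step end?

A: With the separated products, the reaction energy in electronic energy between the separate, relaxed molecules of the two sides at ωB97M-V/def2-TZVP//B3LYP-D3(BJ)/def2-SVP in the gas phase for the methoxymethyl member, 20.1 kcal/mol, and that for the cyclopropyl member, 20.1 kcal/mol, are about the same.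

B: And the barriers with the method that supplied the geometries?

A: There, the barrier in electronic energy above the reactant at its lowest located minimum at B3LYP-D3(BJ)/def2-SVP in the gas phase for the cyclopropyl member, 37.4 kcal/mol, is lower than that for the methoxymethyl member, 44.4 kcal/mol.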